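`COc1cccc([C@H:5]2[CH:9]=[CH:1][CH2:4][N:8]=[N:2]2)c1`

An aryl ring with a methoxy group meta to its point of attachment sits on C5 of the six-membered ring of the reactant, and the reaction as drawn is `COc1cccc([C@H:5]2[CH:9]=[CH:1][CH2:4][N:8]=[N:2]2)c1>>COc1cccc(/[CH:5]=[CH:9]\[CH:1]=[CH2:4])c1.[N:8]#[N:2]`. The step drawn here, read from left to right, is a retro-Diels-Alder loss of dinitrogen from a 3,6-dihydropyridazine to a diene. The ring runs from C5 through C9, C1, C4, N8 and N2 and back to C5. C5 carries the aryl ring and one hydrogen and is the one stereocentre of the molecule. C4 is a methylene group, with two hydrogens and no other substituent. Between these two saturated carbons lie, on one side, the C9-C1 double bond, each of whose carbons bears one hydrogen, and, on the other side, the N8-N2 double bond, whose nitrogens bear no hydrogen. N2 is bonded to C5 and N8 to C4, so each nitrogen holds one bond to carbon. No atom carries a formal charge in any of the species drawn. Two bonds break in this step: C5-N2 and C4-N8, the two carbon-nitrogen bonds of the ring. N8-N2 rises to a triple bond, and the two nitrogens leave as dinitrogen. C9-C1 drops to a single bond, while C5-C9 and C1-C4 each rise to a double bond. The product is an open-chain diene with these two new carbon-carbon double bonds: C5 now bears the aryl ring and one hydrogen and is a stereocentre no longer, C4 is a terminal methylene group, and the aryl ring and C1 are drawn cis across C5-C9. On geometries from B3LYP-D3(BJ)/def2-SVP throughout: electronic energies in the gas phase, with barriers from the reactant at its lowest located minimum. Between M06-2X/def2-TZVP and ωB97M-V/def2-TZVP this step's barrier moves by +1.4 kcal/mol: from 11.7 kcal/mol to 13.1 kcal/mol. Of its class 326 steps are computed alike: for them that move has a median of +1.1 kcal/mol, and eight of ten lie between +0.9 kcal/mol and +1.5 kcal/mol: this step lies inside that span. Add the class's median to a barrier at M06-2X/def2-TZVP: in eight of ten or more of these steps the sum lay within 0.4 kcal/mol of the barrier at ωB97M-V/def2-TZVP; on a next step of the class allow for as much. Tried on this step: 12.8 kcal/mol expected, 13.1 kcal/mol found at ωB97M-V/def2-TZVP: off by 0.3 kcal/mol, inside the allowance.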